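`N#C[C@@H:7]([CH3:4])[CH2:6][CH2:5]O`

A cyano group sits on C7 and a hydroxyl group on C5 in the step `N#C[C@@H:7]([CH3:4])[CH2:6][CH2:5]O>>N#C[CH:7]=[CH2:4].O[CH:5]=[CH2:6].[H][H]`. By its class are meant the steps of two public data sets, computed anew, that share its pattern of bonds formed, broken and changed in order between the same elements. The reactant `[CH3:4][C@H:7](C#N)[CH2:6][CH2:5]O` is an open-chain hydroxy nitrile with no ring as drawn. Its four reacting carbons form the unbranched chain C4, C7, C6, C5. C4 is a methyl carbon, and H4 is one of its three hydrogens. C7 is a stereocentre that holds the cyano group, one hydrogen, C4 and C6. C6 is a methylene carbon with two hydrogens, and neither of them is labelled as reacting. C5 is a methylene carbon too: it holds the hydroxyl group and two hydrogens, one of which is H5. The oxygen of the hydroxyl group and the two atoms of the cyano group take part in none of the bonds that change. Three bonds break in this step: C4-H4 at one end of the chain, C5-H5 at the other, and C7-C6 in its interior. One bond forms, H4-H5, between the two hydrogens taken from the chain ends. C4-C7 rises to a double bond, and C6-C5 rises to a double bond. At the saddle point the reacting atoms C4, C7, C6, C5, H5 and H4 form a ring of six atoms. One molecule gives three: `[CH2:4]=[CH:7]C#N`, acrylonitrile, with the cyano group on C7 of its new double bond; `[CH2:6]=[CH:5]O`, ethenol, with the hydroxyl group on C5 of its new double bond; and `[H][H]`, dihydrogen. C7, now bound to three neighbours, has ceased to be a stereocentre. Geometries from B3LYP-D3(BJ)/def2-SVP; on them electronic energies in the gas phase, barriers from the minimum at the reactant end of the path. This step's barrier is 88.5 kcal/mol at B3LYP/def2-SVP and 87.3 kcal/mol at B3LYP-D3(BJ)/def2-SVP: it moves by -1.2 kcal/mol. For that change the class's median is -1.8 kcal/mol over 35 steps computed alike; eight of ten lie between -2.5 kcal/mol and -1.2 kcal/mol; this step lies at the upper edge of that span. What to allow for on a next step of this class computed alike: 0.7 kcal/mol around the barrier at B3LYP/def2-SVP with the class's median added, as in eight of ten or more of these steps. For this step the sum is 86.7 kcal/mol and the barrier at B3LYP-D3(BJ)/def2-SVP 87.3 kcal/mol: 0.6 kcal/mol apart, within the allowance; without the median added the miss is 1.2 kcal/mol; this step is one of the 35 steps counted. This step's barrier is better taken from ωB97M-V/def2-TZVP, which on the same geometries gives 96.7 kcal/mol.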